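`C[C:8]1=[CH:4][CH:2]=[CH:5]C1.C[N:7]=[O:9]>>C[C@:8]12C[C@H:5]([CH:2]=[CH:4]1)[N:7](C)[O:9]2`

`CO[C:8]1=[CH:4][CH:2]=[CH:5]C1.C[N:7]=[O:9]>>CO[C@:8]12C[C@H:5]([CH:2]=[CH:4]1)[N:7](C)[O:9]2`

The two reactions shown share their class: either one, taken from left to right as drawn, is a hetero-Diels-Alder reaction of a diene with a heterodienophile.

The methyl member and the methoxy member share the partner on the left-hand side: nitrosomethane, with a double bond between N7 and O9. Each member also has on that side a five-membered carbon ring with double bonds at C4-C8 and C2-C5, a single bond at C2-C4, and a methylene carbon linking C5 and C8. The right-hand side of each member is one bicyclic molecule. Two bonds are new on that side: C5-N7 forms and C8-O9 forms. N7-O9 drops to a single bond, C4-C8 and C2-C5 each drop to a single bond, and C2-C4 rises to a double bond. A six-membered ring of C8, C4, C2, C5, N7 and O9 closes, and the methylene carbon bridges C5 and C8. The one changed group is the substituent on C8: the methyl member carries a methyl group there, the methoxy member a methoxy group bound through its oxygen. C8 is itself an atom whose bonds change. On the left-hand side the group stands on C8 as a doubly bonded ring carbon; on the right-hand side it stands on C8 as a carbon bonded to O9, C4 and the methylene carbon.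

Reaction energies are ranked with their signs, the more negative being the lower, and not ranked at 1.0 kcal/mol or less apart; a reaction energy is, for both members, the difference between the separate, relaxed molecules of the two sides, left-hand side subtracted from right-hand side; the four reaction energies are electronic energies, computed for the gas phase; the same structures, those optimised at B3LYP-D3(BJ)/def2-SVP, are used at both levels.

At M06-2X/def2-TZVP, -18.9 kcal/mol is computed as the reaction energy of the methyl member, -20.1 kcal/mol as that of the methoxy member; the difference comes to 1.2 kcal/mol, and the lower value belongs to the methoxy member.

At ωB97M-V/def2-TZVP the reaction energy of the methyl member is -19.3 kcal/mol and that of the methoxy member -20.7 kcal/mol; the methoxy member's reaction energy is the lower of the two, by 1.4 kcal/mol.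

The difference, the methoxy member's reaction energy less the methyl member's, is what a formal exchange would cost or give: the methoxy member's reaction forwards together with the methyl member's backwards.

Putting ωB97M-V/def2-TZVP in place of M06-2X/def2-TZVP shifts the methyl member's reaction energy by -0.4 kcal/mol and the methoxy member's by -0.6 kcal/mol; the difference reads -1.2 kcal/mol at M06-2X/def2-TZVP and -1.4 kcal/mol at ωB97M-V/def2-TZVP and so changes by 0.2 kcal/mol.

For 527 pairs from 530 reactions of the class, one reaction energy shifts by 0.7 kcal/mol and a pair's difference by 0.2 kcal/mol (median sizes); in eight pairs out of ten the difference changes by 0.5 kcal/mol at most; a lower member can be named at M06-2X/def2-TZVP in 373 pairs: at ωB97M-V/def2-TZVP the same member is lower in 354, the other in none, and the call is too close in 19; that count includes this pair.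

In the case of one more pair from this class, the difference at M06-2X/def2-TZVP is kept as the estimate at ωB97M-V/def2-TZVP, with 0.5 kcal/mol either way covering eight cases out of ten; the lower member stays the lower in 354 of 373 pairs that can be ranked; single reaction energies are shifted at least twice as much, 0.7 kcal/mol against 0.2 kcal/mol in the median; what is measured is the change of level, not the error of either level.

Carried over unchanged, this pair's difference would be off by 0.2 kcal/mol, within the 0.5 kcal/mol allowed; at M06-2X/def2-TZVP as at ωB97M-V/def2-TZVP, the lower reaction energy belongs to the methoxy member.

How often such an estimate holds was counted on some computed cases of the class; for further cases it may hold less often.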